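In `CC(C)(C)[N+:4](=[CH2:8])[O-:9].CO[CH:1]=[CH2:5]>>CO[C@@H:1]1[O:9][N:4](C(C)(C)C)[CH2:8][CH2:5]1`, N4 carries a tert-butyl group and is bonded to O9, which bears the formal negative charge, while N4 bears the formal positive charge. C8 is a methylene end double-bonded to N4. In the other molecule, C1 carries a methoxy group and C5 is a methylene end double-bonded to C1.

C8-C5 forms and O9-C1 forms. C8-N4 drops to a single bond, and C5-C1 drops to a single bond. The product holds a ring of five atoms, namely C1, O9, N4, C8 and C5, with the methoxy group still on C1 and the tert-butyl group still on N4. The step drawn here, read from left to right, is a 1,3-dipolar cycloaddition of a nitrone to an alkene. The calculation follows the exo transition state.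

How high is the barrier to this ring? Energies are given in electronic energy at ωB97M-V/def2-TZVP//B3LYP-D3(BJ)/def2-SVP in the gas phase and a barrier is counted from the separated molecules, unless something else is named. The step has to clear an 11.4 kcal/mol barrier above the separated molecules, in electronic energy at ωB97M-V/def2-TZVP//B3LYP-D3(BJ)/def2-SVP in the gas phase.

Does that height depend on where the count starts? The two molecules also form a complex, a minimum at the reactant end of the path. That zero gives a 16.0 kcal/mol barrier above the complex of the two partners, in electronic energy at ωB97M-V/def2-TZVP//B3LYP-D3(BJ)/def2-SVP in the gas phase. The gap between the two zeros also has a value at the level of the geometries themselves. Counted from the complex of the two partners the barrier in electronic energy at B3LYP-D3(BJ)/def2-SVP in the gas phase is 6.6 kcal/mol higher than counted from the separated molecules. The depth of the complex is no sharp number here: in a double-zeta basis close partners borrow each other's basis functions, and that lowers both the complex and the transition state by a few kcal/mol against the separated molecules.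

What happens when the geometries stay fixed and only the level of theory is changed? On the geometries optimised at B3LYP-D3(BJ)/def2-SVP, the saddle point's and those of the minima on both sides, the barrier in electronic energy above the separated molecules in the gas phase comes to 6.3 kcal/mol at B3LYP-D3(BJ)/def2-SVP, 12.9 kcal/mol at B3LYP/6-31G(d), 10.6 kcal/mol at B3LYP-D3(BJ)/def2-TZVP, 5.3 kcal/mol at PBE0-D3(BJ)/def2-SVP and 11.4 kcal/mol at ωB97M-V/def2-TZVP. Each of these levels can then be set beside the level of the geometries, one at a time. With B3LYP-D3(BJ)/def2-SVP as the reference, B3LYP/6-31G(d)//B3LYP-D3(BJ)/def2-SVP gives a barrier, counted from the separated molecules, that is 6.6 kcal/mol higher, in electronic energy in the gas phase. Next, with B3LYP-D3(BJ)/def2-SVP as the reference, B3LYP-D3(BJ)/def2-TZVP//B3LYP-D3(BJ)/def2-SVP gives a barrier, counted from the separated molecules, that is 4.3 kcal/mol higher, in electronic energy in the gas phase. Last, with B3LYP-D3(BJ)/def2-SVP as the reference, PBE0-D3(BJ)/def2-SVP//B3LYP-D3(BJ)/def2-SVP moves the barrier, counted from the separated molecules, by no more than 1.0 kcal/mol, in electronic energy in the gas phase: the two values count as about the same.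

What does a continuum medium around the molecules do to the barrier? The barrier, counted from the separated molecules, rises by 3.0 kcal/mol on the way from the gas phase into a conductor-like polarizable continuum model of acetonitrile, at B3LYP-D3(BJ)/def2-SVP, in electronic energy, and the barrier, counted from the separated molecules, rises by 2.3 kcal/mol on the way from the gas phase into the SMD (solvation model based on density) continuum model of acetonitrile, at B3LYP-D3(BJ)/def2-SVP, in electronic energy. The second medium also comes in two models: the barrier, counted from the separated molecules, rises by 1.6 kcal/mol on the way from the gas phase into a conductor-like polarizable continuum model of toluene, at B3LYP-D3(BJ)/def2-SVP, in electronic energy, and the barrier, counted from the separated molecules, rises by 1.4 kcal/mol on the way from the gas phase into the SMD (solvation model based on density) continuum model of toluene, at B3LYP-D3(BJ)/def2-SVP, in electronic energy.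

Where does the step lead, once the ring has closed? The step has a reaction energy of -32.5 kcal/mol between the minima at the two ends of the path, in electronic energy at ωB97M-V/def2-TZVP//B3LYP-D3(BJ)/def2-SVP in the gas phase. The path shows a reaction energy of -26.3 kcal/mol between the minima at the two ends of the path, in electronic energy at B3LYP-D3(BJ)/def2-SVP in the gas phase.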